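Here is the step on the board, and we take it slowly: `C/[C:7]([OH:3])=[CH:2]\C[CH2:9]C>>C[C:7](=[O:3])[CH:2]1C[CH:9]1C.[H][H]`. The forecaster thought that H3 and H9 would leave together as molecular hydrogen while the chain would close onto itself.

Before we follow that thought, let us read the drawing. C7 carries O3, O3 carries H3, and C7 also bears a methyl group. A double bond joins C7 to C2. One methylene carbon stands between C2 and C9, and C9 bears H9 and a second methyl group. On the right of the arrow, C2, that methylene carbon and C9 make a ring of three, and C7 and O3 form a ketone carbonyl on C2. H3 and H9 have left as a molecule of their own. We can name the changes: H3-H9 forms and C9-C2 forms, C9-H9 breaks and O3-H3 breaks, C7-C2 drops to a single bond and C7-O3 rises to a double bond. Walking round those changes, we pass O3, H3, H9, C9, C2 and C7: the reacting atoms form a ring of six atoms at the transition state.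

What would all this cost? The forecaster reasoned that two strong sigma bonds to hydrogen would have to be paid for. It reasoned that the new hydrogen-hydrogen bond and the ring bond would repay only part of that price. The forecaster argued that C9 and C2 would be forced toward each other at an unfavourable angle. It expected the change at C7 and O3 to return some energy, but it judged that gain too small to offset the ring and the loss of hydrogen. The forecaster concluded that the step would be endothermic. From that cost it inferred a figure for the barrier. An endothermic step of this sort should have its transition state on the product side, and the forecaster pictured a late one. It expected both bonds to hydrogen to be well stretched there. The forecaster thought the hydroxyl hydrogen would transfer more readily than the carbon hydrogen, and it expected O3-H3 to stay shorter than C9-H9 at that point. It guessed a figure for each of the two.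

Now we turn to the calculation. What follows is electronic energy at ωB97M-V/def2-TZVP on geometries from B3LYP-D3(BJ)/def2-SVP in the gas phase wherever nothing else is named, with each barrier counted from the minimum at the reactant end of the path. How high does the step climb? The barrier in electronic energy above the minimum at the reactant end of the path in the gas phase, always with the saddle point and the minima on both sides as optimised at B3LYP-D3(BJ)/def2-SVP, comes to 90.8 kcal/mol at B3LYP-D3(BJ)/def2-SVP, 99.2 kcal/mol at M06-2X/def2-TZVP and 98.5 kcal/mol at ωB97M-V/def2-TZVP. The blind forecast of 80.0 kcal/mol for the barrier in electronic energy above the minimum at the reactant end of the path at ωB97M-V/def2-TZVP//B3LYP-D3(BJ)/def2-SVP in the gas phase was 18.5 kcal/mol too low.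

We go to the bonds to hydrogen, starting on the carbon side. The optimised structures give C9-H9 measuring 1.10 Å at the reactant end of the path, and then C9-H9 measuring 1.62 Å at the transition state. The forecast of 1.48 Å for C9-H9 was 0.14 Å too short. On the oxygen side we have O3-H3 measuring 0.97 Å at the reactant end of the path, and then O3-H3 measuring 1.34 Å at the transition state. As for that oxygen end, the forecast of 1.26 Å for O3-H3 was 0.08 Å too short, which counts as a hit.

The two bonds on their way in are the next question. At the transition state we find H3-H9 measuring 0.97 Å and C9-C2 measuring 2.07 Å. The product end of the path has H3-H9 measuring 0.76 Å at the product end of the path and C9-C2 measuring 1.53 Å.

The bond orders are of Wiberg's kind, in the IAO basis and the charges are IAO charges, at B3LYP-D3(BJ)/def2-SVP. With that settled, we look at the two hydrogens. The calculation has a charge of 0.12 e on H9 at the reactant end of the path, and then a charge of -0.07 e on H9 at the transition state. For the other hydrogen we write down a charge of 0.35 e on H3 at the reactant end of the path, and then a charge of 0.14 e on H3 at the transition state.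

How far has each bond come? The bond order of C9-H9 at the transition state, 0.39, and that of O3-H3, 0.39, are about the same. Among the bonds on their way in, the bond order of C9-C2 at the transition state, 0.35, is smaller than that of H3-H9, 0.49. In the frame of the ring we see a bond order of 1.44 for C7-C2 at the transition state and a bond order of 1.36 for C7-O3. In terms of the way travelled, C9-H9 has covered 59% of the way to its product bond order, and O3-H3 has covered 56% of the way to its product bond order. H3-H9 has covered 50% of the way to its product bond order, and C9-C2 has covered 37% of the way to its product bond order. The four forming and breaking bonds have made 50% of their change in bond order on average. The whole set comes with a synchronicity of 0.91 at the transition state. The blind forecast that the transition state would be late does not hold: the transition state is central.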